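The bonds that have to be made in `COC(=O)[C:7](C)=[N+:4]=[N-:2].COC[N:1]=[CH2:5]>>COC[N:1]1[N:2]=[N:4][C@:7](C)(C(=O)OC)[CH2:5]1` are C7-C5 and N2-N1, while C7-N4 and C5-N1 each drop to a single bond. The step drawn here, read from left to right, is a 1,3-dipolar cycloaddition of a diazo compound to an imine. The diazo compound, `COC(=O)[C:7](C)=[N+:4]=[N-:2]`, is an open chain whose reacting end runs from C7 through N4 to N2. C7 carries two substituents, a methyl group and a methyl ester group attached through its carbonyl carbon, and is double-bonded to N4. N4 bears a formal positive charge and is double-bonded to the terminal atom N2, which bears a formal negative charge, so the molecule is neutral overall. The imine, `COC[N:1]=[CH2:5]`, has one reacting double bond, between C5 and N1. C5 is a methylene end with two hydrogens and no other substituent, and N1 carries a methoxymethyl group joined through its methylene carbon. The three atoms of the diazo unit add across the two atoms of the imine: the carbon end C7 attaches to the carbon end C5, and the terminal atom N2 attaches to N1. N4 and N2 are joined by a double bond in the drawing on each side of the arrow. The product, `COC[N:1]1[N:2]=[N:4][C@:7](C)(C(=O)OC)[CH2:5]1`, has a new five-membered ring of three nitrogen atoms and two carbon atoms, and neither formal charge remains. C7 is now a stereocentre bearing the methyl group, the ester group, N4 and C5, and N1 bears the methoxymethyl group, C5 and N2. Barriers from the separated molecules, in electronic energy, in the gas phase, on geometries optimised at B3LYP-D3(BJ)/def2-SVP. This step's barrier reads 16.4 kcal/mol at B3LYP-D3(BJ)/def2-SVP and 19.8 kcal/mol at B3LYP-D3(BJ)/def2-TZVP, a move by +3.4 kcal/mol. For that change the class's median is +3.3 kcal/mol over 54 steps computed alike; eight of ten lie between +2.3 kcal/mol and +4.9 kcal/mol; this step lies inside that span. The barrier at B3LYP-D3(BJ)/def2-SVP with the class's median added came within 1.6 kcal/mol of the barrier at B3LYP-D3(BJ)/def2-TZVP in eight of ten or more of these steps: allow for as much on a next step of the class. For this step the sum is 19.7 kcal/mol and the barrier at B3LYP-D3(BJ)/def2-TZVP 19.8 kcal/mol: 0.1 kcal/mol apart, within the allowance; without the median added the miss is 3.4 kcal/mol; this step is itself among the 54 steps counted.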